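Start at the reactant end of the path, with every bond as drawn. On one side stands the alkyne `C#CCc1c(F)c(F)c(F)c(F)c1F`, a terminal alkyne whose methylene group ties it to a pentafluorophenyl ring. On the other stands the borane `B1OCCO1`, a five-membered ring of boron, two oxygens and two carbons, with one hydrogen on the boron. With labels on the reacting atoms, the step reads `Fc1c(F)c(F)c(C[C:3]#[CH:1])c(F)c1F.C1CO[BH:4]O1>>Fc1c(F)c(F)c(C[C:3](=[CH2:1])[B:4]2OCCO2)c(F)c1F`.

The step drawn here, read from left to right, is a hydroboration of an alkyne by a free monomeric borane, boron and hydrogen adding to one side over four centres.

Reading the drawing as any bench chemist reads it: C1 is the terminal alkyne carbon, and C3 is the inner one, which carries the methylene group. B4 is the ring boron and H4 is its hydrogen. On the right-hand side B4 sits on C3 and the former H4 sits on C1, so C1 becomes a methylene end and C3 holds both the boron ring and the fluorinated benzyl group. Two bonds form, C3-B4 and C1-H4. One breaks, B4-H4. C3-C1 drops to a double bond. The fluorinated ring and the boron-oxygen bonds are drawn alike on both sides.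

The things I want from this path are where the top sits, how high it is and what the whole step releases.

Unless the sentence names something else, read every energy as electronic energy at B3LYP-D3(BJ)/def2-SVP in the gas phase and every barrier as measured from the complex of the two partners. Charges are IAO charges and bond orders are Wiberg bond orders in the IAO basis.

The atoms to watch are C3, B4, C1 and H4. 3% into the stretch of the path in which the bonds change, the electronic energy at B3LYP-D3(BJ)/def2-SVP in the gas phase stands at 18.7 kcal/mol above the complex of the two partners; C3-B4 is 2.41 Å long (bond order 0.13), C1-H4 is 2.28 Å long (0.00), B4-H4 is 1.20 Å long (0.92).

Where does the transition state lie? The transition state comes at 52% of the stretch of the path in which the bonds change.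

How far have the bond changes come at that point? Judged by how far the bond changes have come at the transition state, 34% on average (under 40% early, over 60% late), the transition state is early; the per cent of the stretch says where it lies on the way, which is another measure.

How high does the transition state stand? The calculation puts the step at a barrier that comes to 34.9 kcal/mol in electronic energy above the complex of the two partners at B3LYP-D3(BJ)/def2-SVP in the gas phase. Recomputed on the same geometries, the step carries a barrier that comes to 37.0 kcal/mol in electronic energy above the complex of the two partners at ωB97M-V/def2-TZVP//B3LYP-D3(BJ)/def2-SVP in the gas phase.

The path runs in one stage.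

The two bonds on the hydrogen, C1-H4 and B4-H4, are the ones to read next, with C3-B4 beside them. 75% into the stretch of the path in which the bonds change, the electronic energy at B3LYP-D3(BJ)/def2-SVP in the gas phase stands at 14.1 kcal/mol above the complex of the two partners; C3-B4 is 1.56 Å long (bond order 0.81), C1-H4 is 1.17 Å long (0.70), B4-H4 is 1.55 Å long (0.19).

From the point at 75% of that stretch the energy has 62.2 kcal/mol yet to fall to the minimum at the product end of the path. The step as a whole has a -48.1 kcal/mol reaction energy in electronic energy between the minima at the two ends of the path at B3LYP-D3(BJ)/def2-SVP in the gas phase.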